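Study notes, for later me. Start with the drawing: `C/[N+:8]([O-:1])=[CH:9]/c1cccc(Cl)c1.C/[CH:5]=[CH:6]\C=O>>C[N:8]1[O:1][C@H:6](C=O)[C@H:5](C)[C@H:9]1c1cccc(Cl)c1`. On the left, C9 carries the meta-chlorophenyl ring and one hydrogen and is double-bonded to N8, which carries a methyl group and O1. In the second molecule, C5 carries a methyl group, C6 carries the formyl group, and the double bond joins C5 and C6.

As drawn, from left to right, this step is a 1,3-dipolar cycloaddition of a nitrone to an alkene.

Two bonds form in the same step, C9-C5 and O1-C6. C5-C6 drops to a single bond, and so does C9-N8. The product holds a five-membered ring of O1, N8, C9, C5 and C6. The transition state is the endo one, with the formyl group s-cis to the reacting C5-C6 double bond.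

What should the climb cost? The forecaster expected the aldehyde conjugated to the alkene to make that alkene a good partner for the nitrone oxygen. The forecaster pictured the aryl ring turning partly out of conjugation at C9. It thought the cis-disubstituted alkene and that lost conjugation would add to the barrier. For the overall energy, the forecaster reasoned that two pi bonds would give way to two new single bonds, and it expected the lost conjugation of the aryl group and the aldehyde to count against that.

Now to the calculation. The level is ωB97M-V/def2-TZVP//B3LYP-D3(BJ)/def2-SVP in the gas phase, the energies are given in electronic energy and a barrier is counted from the separated molecules, unless something else is named. The calculation gives a 13.3 kcal/mol barrier at ωB97M-V/def2-TZVP//B3LYP-D3(BJ)/def2-SVP in the gas phase, in electronic energy, above the separated molecules. The blind forecast of 17.0 kcal/mol for the barrier in electronic energy above the separated molecules at ωB97M-V/def2-TZVP//B3LYP-D3(BJ)/def2-SVP in the gas phase turned out 3.7 kcal/mol too high.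

Next, the starting point of the count. The same saddle point has a 23.2 kcal/mol barrier at ωB97M-V/def2-TZVP//B3LYP-D3(BJ)/def2-SVP in the gas phase, in electronic energy, above the complex of the two partners. That zero is the minimum at the reactant end of the path. Counted from the complex of the two partners the barrier in electronic energy at B3LYP-D3(BJ)/def2-SVP in the gas phase is 12.9 kcal/mol higher than counted from the separated molecules. The depth of the complex is no sharp number here: in a double-zeta basis close partners borrow each other's basis functions, and that lowers both the complex and the transition state by a few kcal/mol against the separated molecules.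

Now the method. Level after level on the same structures (the saddle point and the minima on both sides, from B3LYP-D3(BJ)/def2-SVP), the barrier in electronic energy above the separated molecules in the gas phase reads 8.8 kcal/mol at B3LYP-D3(BJ)/def2-SVP, 14.5 kcal/mol at B3LYP-D3(BJ)/def2-TZVP, 6.7 kcal/mol at PBE0-D3(BJ)/def2-SVP and 13.3 kcal/mol at ωB97M-V/def2-TZVP. Taking the geometry's own level as the reference, from B3LYP-D3(BJ)/def2-SVP to B3LYP-D3(BJ)/def2-TZVP//B3LYP-D3(BJ)/def2-SVP the barrier, counted from the separated molecules, rises by 5.7 kcal/mol; both barriers are in electronic energy in the gas phase. On the same footing, from B3LYP-D3(BJ)/def2-SVP to PBE0-D3(BJ)/def2-SVP//B3LYP-D3(BJ)/def2-SVP the barrier, counted from the separated molecules, falls by 2.1 kcal/mol; both barriers are in electronic energy in the gas phase.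

Continuum media come last, with a pair of models per solvent. At B3LYP-D3(BJ)/def2-SVP, in electronic energy, a conductor-like polarizable continuum model of acetonitrile in place of the gas phase raises the barrier, counted from the separated molecules, by 3.1 kcal/mol, and at B3LYP-D3(BJ)/def2-SVP, in electronic energy, the SMD (solvation model based on density) continuum model of acetonitrile in place of the gas phase raises the barrier, counted from the separated molecules, by 3.1 kcal/mol. For the other solvent, at B3LYP-D3(BJ)/def2-SVP, in electronic energy, a conductor-like polarizable continuum model of toluene in place of the gas phase raises the barrier, counted from the separated molecules, by 1.7 kcal/mol, and at B3LYP-D3(BJ)/def2-SVP, in electronic energy, the SMD (solvation model based on density) continuum model of toluene in place of the gas phase raises the barrier, counted from the separated molecules, by 2.5 kcal/mol.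

Last, where the step leads. The path ends with a -14.7 kcal/mol reaction energy at ωB97M-V/def2-TZVP//B3LYP-D3(BJ)/def2-SVP in the gas phase, in electronic energy, between the minima at the two ends of the path. The calculation also has a -3.5 kcal/mol reaction energy at B3LYP-D3(BJ)/def2-SVP in the gas phase, in electronic energy, between the minima at the two ends of the path. The separated molecules give a -29.9 kcal/mol reaction energy at ωB97M-V/def2-TZVP//B3LYP-D3(BJ)/def2-SVP in the gas phase, in electronic energy, between the separate, relaxed molecules of the two sides. The blind forecast of -30.0 kcal/mol for the reaction energy in electronic energy between the separate, relaxed molecules of the two sides at ωB97M-V/def2-TZVP//B3LYP-D3(BJ)/def2-SVP in the gas phase turned out 0.1 kcal/mol too low, which counts as a hit.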